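The bonds that have to be made and broken can be read by their atom labels from the reaction as drawn: `N#CC[N:9]=[N+:5]=[N-:1].N#C[C:6](C#N)=[CH2:3]>>N#CC[N:9]1[N:5]=[N:1][CH2:3][C:6]1(C#N)C#N`. The step drawn here, read from left to right, is a 1,3-dipolar cycloaddition of an azide to an alkene. On the left stand two molecules. One is an azide, a chain of three nitrogens, N9, N5 and N1, drawn with a plus charge on the middle atom N5 and a minus charge on the end atom N1. Its other end, N9, carries a cyanomethyl group, and N1 carries no substituent. The second molecule is an alkene with two different carbons: C3 is a bare methylene end with two hydrogens, and C6 carries two cyano groups. On the right stands one neutral molecule, built on a ring of five atoms, three nitrogens and two carbons. Two new bonds have to be made. N9-C6 forms between the substituted end of the azide and the carbon with the cyano groups. N1-C3 forms between the unsubstituted end of the azide and the methylene carbon. Nothing comes apart: every pair of atoms bonded on the left is still bonded on the right. What gives way is one bond of a double bond in each partner: N9-N5 drops to a single bond, and C6-C3 drops to a single bond. The charges drawn on N5 and N1 are absent from the product. C3 and C6 are alkene carbons on the left and saturated ring carbons on the right. The level is B3LYP-D3(BJ)/def2-SVP in the gas phase, for geometries and harmonic frequencies too; each reaction energy is the difference between the separate, relaxed molecules of the two sides: what the product side has, less what the reactant side has; the class is one in which two molecules become one. This step has an electronic reaction energy of -17.6 kcal/mol; with zero-point energy it stands at -14.4 kcal/mol: a correction of +3.2 kcal/mol. The correction is a change in zero-point energy, the energy that every vibration keeps even at absolute zero: one molecule made from two has more vibrations than the two had together. Leaving the class aside and counting all 22,029 computed steps in which two molecules become one, none larger than 28 non-hydrogen atoms, the corrections centre on a median of +4.5 kcal/mol, with four in five between +3.4 kcal/mol and +5.6 kcal/mol; where no class is known, add 4.5 kcal/mol to the electronic reaction energy and keep a margin of 1.1 kcal/mol. That count is mostly of cycloadditions, though, and a whole class of any kind can lie outside its margin. In this class by itself 636 steps are counted: a median correction of +4.0 kcal/mol, with four in five from +3.6 kcal/mol to +4.5 kcal/mol; this step's own correction lies under that range. For a further step of the class: add 4.0 kcal/mol to its electronic reaction energy to obtain the one with zero-point energy; margin 0.5 kcal/mol (how far that range reaches from its median); such a margin covers the correction alone and says nothing of how accurate either reaction energy is. For this step the count of molecules alone leads to -13.1 kcal/mol, the calculation to -14.4 kcal/mol: a gap of 1.3 kcal/mol, outside the count's margin of 1.1 kcal/mol. The class's rule on this step: -17.6 kcal/mol plus 4.0 kcal/mol gives -13.6 kcal/mol, 0.8 kcal/mol from the computed -14.4 kcal/mol, outside the class's margin of 0.5 kcal/mol; here the class's rule comes nearer.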